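Take the reaction as drawn, `CCC[C:4]1=[CH:5][C@:6]2(C)[N:8]=[N:9][C@H:2]1[N:3]=[N:10]2>>CCC[c:4]1[cH:2][n:9][n:8][c:6](C)[cH:5]1.[N:3]#[N:10]`, and look at the carbons that lose a bond to nitrogen. C6 carries a methyl group and C2 carries a hydrogen. What stands next to them? C4, beside C2, carries the propyl group, and C5, beside C6, carries a hydrogen; a double bond joins C4 and C5. Three bridges run between the bridgehead carbons C2 and C6: N9 and N8, N3 and N10, C4 and C5. Two bonds break, C6-N10 and N3-C2, and the bridge of N3 and N10 leaves as dinitrogen. What remains is a six-membered ring. It holds N8 and N9 side by side, the propyl group on C4 and the methyl group on C6.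

The step drawn here, read from left to right, is a retro-Diels-Alder loss of dinitrogen from the bicyclic adduct of an azine and an alkyne.

Where was the saddle point found? The saddle point and the minima on both sides were optimised at B3LYP-D3(BJ)/def2-SVP in the gas phase. Every other level you meet here is a single point on those geometries. So two questions stay open. How high does the saddle point stand above the reactant? And how far does that number differ from level to level?

You need one convention in hand: unless something else is named, barriers are counted from the reactant at its lowest located minimum and given in electronic energy, in the gas phase, at B3LYP-D3(BJ)/def2-SVP.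

Start with the shifts, and take the levels one functional at a time. In electronic energy in the gas phase, the change from B3LYP-D3(BJ)/def2-SVP to B3LYP/6-31G(d)//B3LYP-D3(BJ)/def2-SVP moves the barrier, counted from the reactant at its lowest located minimum, by 0.1 kcal/mol: the two values count as about the same. Next comes a new functional on that same basis set. In electronic energy in the gas phase, the change from B3LYP-D3(BJ)/def2-SVP to M06-2X/6-31G(d)//B3LYP-D3(BJ)/def2-SVP moves the barrier, counted from the reactant at its lowest located minimum, by 0.7 kcal/mol: the two values count as about the same. What happens with that functional on another basis set? In electronic energy in the gas phase, the change from B3LYP-D3(BJ)/def2-SVP to M06-2X/def2-TZVP//B3LYP-D3(BJ)/def2-SVP moves the barrier, counted from the reactant at its lowest located minimum, by 0.5 kcal/mol: the two values count as about the same. And the last level, with a third functional and a basis set of its own? In electronic energy in the gas phase, the change from B3LYP-D3(BJ)/def2-SVP to ωB97X-D/6-311+G(d,p)//B3LYP-D3(BJ)/def2-SVP moves the barrier, counted from the reactant at its lowest located minimum, by 1.0 kcal/mol: the two values count as about the same.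

Only now come the barriers themselves, in the same order of levels, with the geometry's own level at the head. In the calculation, on the geometries optimised at B3LYP-D3(BJ)/def2-SVP, the saddle point's and those of the minima on both sides, the barrier in electronic energy above the reactant at its lowest located minimum in the gas phase comes to 1.2 kcal/mol at B3LYP-D3(BJ)/def2-SVP, 1.1 kcal/mol at B3LYP/6-31G(d), 1.9 kcal/mol at M06-2X/6-31G(d), 1.7 kcal/mol at M06-2X/def2-TZVP and 2.2 kcal/mol at ωB97X-D/6-311+G(d,p).

Now the far end of the path: what does the whole step come to? The calculation gives a reaction energy that comes to -58.7 kcal/mol between the separate, relaxed molecules of the two sides, in electronic energy at B3LYP-D3(BJ)/def2-SVP in the gas phase. Next comes a reaction energy that comes to -62.3 kcal/mol between the separate, relaxed molecules of the two sides, in electronic energy at B3LYP/6-31G(d)//B3LYP-D3(BJ)/def2-SVP in the gas phase. After it stands a reaction energy that comes to -58.0 kcal/mol between the separate, relaxed molecules of the two sides, in electronic energy at M06-2X/6-31G(d)//B3LYP-D3(BJ)/def2-SVP in the gas phase. You then meet a reaction energy that comes to -62.7 kcal/mol between the separate, relaxed molecules of the two sides, in electronic energy at M06-2X/def2-TZVP//B3LYP-D3(BJ)/def2-SVP in the gas phase. The list ends with a reaction energy that comes to -60.4 kcal/mol between the separate, relaxed molecules of the two sides, in electronic energy at ωB97X-D/6-311+G(d,p)//B3LYP-D3(BJ)/def2-SVP in the gas phase.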